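`c1cc([C+]([CH:1]=[CH2:2])[CH:8]=[CH2:4])co1>>c1cc(C2=[CH:8][CH2:4][CH2:2][CH+:1]2)co1`

`CC(C)C[C+]([CH:1]=[CH2:2])[CH:8]=[CH2:4]>>CC(C)CC1=[CH:8][CH2:4][CH2:2][CH+:1]1`

The pair shown is made of two reactions of a single class: each time, from left to right as drawn, a 4 pi electrocyclic ring closure of a pentadienyl cation.

One group separates the two: the 3-furyl member has a 3-furyl group where the isobutyl member has an isobutyl group. The 3-furyl group is attached through one of its ring carbons, the isobutyl group through its methylene carbon. The left-hand side of each reaction is a cation whose formal positive charge stands on an unlabelled central carbon, and that carbon carries the group and two vinyl groups, one made of C1 and C2, the other of C8 and C4. The right-hand side of each is a ring of five carbon atoms with one double bond and one formal positive charge. In both members C2-C4 forms and closes that ring. C2-C1 drops to a single bond, and so does C8-C4. The new double bond joins C8 to the carbon that carries the group, and the formal positive charge stands on C1. On the left-hand side the group sits next to C1 and C8, with C2 and C4 one atom further off. On the right-hand side it is still on that carbon, now the ring atom between C1 and C8, across the ring from C2-C4.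

Lower means more negative or less positive, and a lower member is named only where the two differ by more than 1.0 kcal/mol; what is compared throughout is the reaction energy at B3LYP-D3(BJ)/def2-SVP in the gas phase; the same structures, optimised at B3LYP-D3(BJ)/def2-SVP, are used for both kinds of energy, and the harmonic frequencies come from that level; a reaction energy is, for both members, the difference between the reactant and the product, each at its lowest located minimum, left-hand side subtracted from right-hand side; zero-point correction means adding, for each molecule, the energy that its harmonic vibrations keep at absolute zero.

Taken in electronic energy, the reaction energy is -7.4 kcal/mol in the 3-furyl member's case and -15.9 kcal/mol in the isobutyl member's: the isobutyl member is lower in reaction energy by 8.5 kcal/mol.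

For the reaction energy in the zero-point-corrected energy the calculation returns -7.1 kcal/mol for the 3-furyl member and -15.4 kcal/mol for the isobutyl member, so that the isobutyl member lies 8.3 kcal/mol lower.

On paper, the isobutyl member's reaction forwards and the 3-furyl member's backwards add up to an exchange, whose energy is the isobutyl member's reaction energy less the 3-furyl member's.

Between electronic energy and the zero-point-corrected energy the shifts in reaction energy are +0.3 kcal/mol for the 3-furyl member, +0.5 kcal/mol for the isobutyl member: the difference goes from -8.5 kcal/mol to -8.3 kcal/mol, a change of 0.2 kcal/mol.

For 46 counted pairs from 33 reactions of the class, this change of the kind of energy shifts a reaction energy by 0.6 kcal/mol and the difference within a pair by 0.3 kcal/mol, median sizes; in eight pairs out of ten the difference changes by at most 0.4 kcal/mol; a lower member can be named in electronic energy in 44 pairs: in the zero-point-corrected energy the same member is lower in 44, the other in none, and the call is too close in none; this pair was itself counted for the class.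

For a pair of the class that was not counted, take the difference as it stands in electronic energy and use that value in the zero-point-corrected energy: eight pairs out of ten stay within 0.4 kcal/mol; the ranking is kept in 44 of 44 ranked pairs; a difference changes by 0.3 kcal/mol in the median, a reaction energy on its own shifts by 0.6 kcal/mol: at least twice as much; the counts compare one setting with the other and give no verdict on the harmonic treatment.

The rule, applied to this pair, misses by 0.2 kcal/mol, within the 0.4 kcal/mol allowed; the ranking is the same both times: the isobutyl member lies lower in electronic energy and in the zero-point-corrected energy.

How often such an estimate holds was counted on some computed cases of the class; for further cases it may hold less often.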